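Start with me at the reactant end of the path, where you have two molecules in front of you: the pyridine `c1cc(C2CCC2)ccn1`, with a four-membered carbon ring on the ring carbon opposite nitrogen, and the peracid `CC(=O)OO`. Here is the step with its labels: `c1c[n:3]ccc1C1CCC1.C[C:8](=[O:1])[O:7][OH:4]>>c1c[n+:3]([O-:4])ccc1C1CCC1.C[C:8]([OH:1])=[O:7]`. As drawn, from left to right, this step is an oxidation of a pyridine at nitrogen to its N-oxide by a peracid.

Now read the drawing with me, atom by atom. In the peracid the chain runs from C8 through O7 and O4 to H4, and O1 is the doubly bonded oxygen on C8. On the left N3 sits in the ring and carries no oxygen. On the right N3 carries O4, and the former H4 sits on O1. So you can name the bonds at once: N3-O4 forms and H4-O1 forms, while O4-H4 breaks and O4-O7 breaks. On the acid side C8-O1 drops to a single bond and O7-C8 rises to a double bond. Still open are the place of the transition state, its height and the order in which the bonds move, and for those we walk the path.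

For the walk, energies are given in electronic energy at B3LYP-D3(BJ)/def2-SVP in the gas phase, unless something else is named, and a barrier is counted from the complex of the two partners. One more convention: by bond order is meant the Wiberg bond order in the IAO basis, by charge the IAO charge.

Where on the way does the transition state lie? The transition state lies at 44% of the stretch of the path in which the bonds change. How high is the barrier? The step carries a 25.6 kcal/mol barrier in electronic energy above the complex of the two partners at B3LYP-D3(BJ)/def2-SVP in the gas phase. Beside it stands a 31.0 kcal/mol barrier in electronic energy above the complex of the two partners at ωB97M-V/def2-TZVP//B3LYP-D3(BJ)/def2-SVP in the gas phase. How far have the four bonds moved at that saddle point? The four forming and breaking bonds have made 29% of their change in bond order at the transition state, on average: by that measure (under 40% early, over 60% late) it is early; where it lies on the way, in per cent of the stretch, is another measure.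

Now put your finger on N3-O4 and O4-O7, and look at this place on the path: at 49% of the stretch of the path in which the bonds change the electronic energy at B3LYP-D3(BJ)/def2-SVP in the gas phase is 25.5 kcal/mol above the complex of the two partners, with N3-O4 at 1.77 Å (bond order 0.55), H4-O1 at 1.58 Å (0.18), O4-H4 at 1.02 Å (0.68), O4-O7 at 1.93 Å (0.40).

Do the bonds change together, or one after the other? Along the path O4-O7 changes before O4-H4, and along the path N3-O4 changes before H4-O1. Along the path the bonds change in one stage. You can put a place on each bond. Take O4-O7 and N3-O4: O4-O7 reaches half of its change at 40% of the stretch of the path in which the bonds change, and N3-O4 reaches half of its change at 56% of that stretch. Then take H4: H4-O1 reaches half of its change at 82% of that stretch, and O4-H4 reaches half of its change at 88% of that stretch.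

Now watch H4 as it stands between O4 and O1: at 98% of the stretch of the path in which the bonds change the electronic energy at B3LYP-D3(BJ)/def2-SVP in the gas phase is 4.3 kcal/mol below the complex of the two partners, with N3-O4 at 1.38 Å (bond order 1.12), H4-O1 at 1.08 Å (0.63), O4-H4 at 1.47 Å (0.23), O4-O7 at 2.30 Å (0.02). At 98% of that stretch the path is not yet at its end: the energy there lies 24.7 kcal/mol above the minimum at the product end of the path. The calculation gives a reaction energy in electronic energy between the minima at the two ends of the path at B3LYP-D3(BJ)/def2-SVP in the gas phase that comes to -29.0 kcal/mol.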